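Which bonds change in this step, and what barrier does the calculation find for it? The reaction as drawn is `CC(C)(C)[S@@:8](=O)[O:7][CH2:3][C:6]#[CH:1]>>CC(C)(C)[S@:8](=O)([CH:1]=[C:6]=[CH2:3])=[O:7]`. In the reactant a tert-butyl group and a terminal oxygen sit on the sulfur S8, and O7 links S8 to the methylene carbon C3. C3 stands next to the alkyne carbon C6, and C1, the other end of the alkyne, carries one hydrogen. As drawn, from left to right, this step is a [2,3] rearrangement of a propargyl sulfinate to an allenyl sulfone. The new bond C1-S8 forms at the terminal alkyne carbon, and C3-O7 breaks at the methylene carbon. C6-C3 rises to a double bond, and O7-S8 rises to a double bond. C1-C6, a triple bond in the reactant, is a double bond in the product. The allene of the product has one hydrogen on C1, none on C6 and two on C3, and its sulfur bears two doubly bonded oxygens. At the saddle point the reacting atoms S8, O7, C3, C6 and C1 form a ring of five atoms. A solvent model enters by single points alone, on the geometries optimised in the gas phase; each barrier stands above the reactant at its lowest located minimum; all barriers rest on electronic energies from B3LYP-D3(BJ)/def2-SVP. This step has a barrier of 32.4 kcal/mol in the gas phase and one of 31.0 kcal/mol in a conductor-like polarizable continuum model of toluene: a change of -1.4 kcal/mol. With 79 steps of this class counted, the shifts centre on a median of -1.0 kcal/mol, with eight of ten inside -1.6 kcal/mol to -0.7 kcal/mol; this step, itself counted, lies within that span. With a further step of the class in view, its barrier in the gas phase less 1.0 kcal/mol stands for the one in the conductor-like model of toluene; the margin that goes with the estimate is 0.6 kcal/mol (so far does the span reach from its median); such a margin leaves the continuum model's own error aside; more than half of the median shift is margin here (0.6 kcal/mol of 1.0 kcal/mol): the direction carries to a further step, the size much less so. For the step at hand, 32.4 kcal/mol less 1.0 kcal/mol gives 31.4 kcal/mol; in the conductor-like model of toluene the calculation finds 31.0 kcal/mol; the gap, 0.4 kcal/mol, lies inside the margin; had nothing been taken off, 1.4 kcal/mol would lie between the two.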